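Start with the groups on the reacting atoms, and read them off this drawing: `CC(=O)O/[CH:9]=[CH:6]/[CH:2]=[CH:4]/C.N#C[C:5]#[CH:3]>>CC(=O)O[C@H:9]1[CH:6]=[CH:2][C@@H:4](C)[C:5](C#N)=[CH:3]1`. As drawn, from left to right, this step is a Diels-Alder reaction with an alkyne as the dienophile.

What is the diene? It is the open chain `C/[CH:4]=[CH:2]/[CH:6]=[CH:9]/OC(C)=O`, with four carbons in a row, C9, C6, C2 and C4, and with double bonds at C6-C9 and C4-C2. At one end, C9 carries an acetoxy group through its oxygen. At the other end, C4 carries a methyl group. Each of these two end carbons also holds one hydrogen. And the alkyne? You have `[CH:3]#[C:5]C#N`, where C5 bears the cyano group, C3 bears a hydrogen, and C5-C3 is the triple bond.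

What is new on the right? Two bonds form, and they close a ring of six atoms in `CC(=O)O[C@H:9]1[CH:6]=[CH:2][C@@H:4](C)[C:5](C#N)=[CH:3]1`: C4-C5 joins the methyl-bearing carbon to the cyano-bearing carbon, and C9-C3 joins the acetoxy-bearing carbon to the alkyne's hydrogen-bearing carbon. Which bonds are gone? No pair of bonded atoms comes apart. C6-C9 and C4-C2 drop to single bonds, C2-C6 rises to a double bond, and C5-C3 is drawn as a double bond on the right. C9 and C4 are each drawn with a specified configuration.

Reaction energies are differences between the separate, relaxed molecules of the two sides; the energies are electronic, in the gas phase; the two levels differ in how the energy is computed, not in the structures: the geometries are those of B3LYP-D3(BJ)/def2-SVP. This step's reaction energy is -61.2 kcal/mol at M06-2X/def2-TZVP and -65.3 kcal/mol at ωB97M-V/def2-TZVP; that is a shift of -4.1 kcal/mol. For this class (121 counted steps), the median shift is -4.1 kcal/mol, with eight of ten between -5.1 kcal/mol and -3.3 kcal/mol; this step is among those counted and lies inside that span. On a further step of the class, take 4.1 kcal/mol off the value at M06-2X/def2-TZVP, and the result estimates that step's reaction energy at ωB97M-V/def2-TZVP, usually to within 1.0 kcal/mol, as far as that span reaches from the median; such a margin covers the move from one level to the other and says nothing of the error left at the second. Worked on this step, -61.2 kcal/mol less 4.1 kcal/mol makes -65.3 kcal/mol: the value at ωB97M-V/def2-TZVP, to the tenth.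

How often such an estimate holds was counted on some computed cases of the class; for further cases it may hold less often.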